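In `N#Cc1ccc([C@@:1]2(C(F)(F)F)[CH2:7][C:8](=O)[O:6]2)cc1>>N#Cc1ccc([C:1](C(F)(F)F)=[O:6])cc1.O=[C:8]=[CH2:7]` two bonds have to be broken, C7-C1 and O6-C8, and two, C7-C8 and C1-O6, have to rise to double bonds. The step drawn here, read from left to right, is a [2+2] cycloreversion of a beta-lactone to a ketene and a carbonyl compound. The reactant, `N#Cc1ccc([C@@:1]2(C(F)(F)F)[CH2:7][C:8](=O)[O:6]2)cc1`, holds one ring of four atoms, with C1, C7, C8 and O6 in that order around it. C1 carries no hydrogen: besides its ring bonds to C7 and O6, it bears a trifluoromethyl group and a phenyl ring, and that phenyl ring has a cyano group in the para position. C1 is also the one stereocentre of the reactant, drawn with a defined configuration. C7 is a methylene carbon with two hydrogens, bonded to C1 and to C8 within the ring. C8 is the carbonyl carbon of the lactone: it bears a doubly bonded oxygen outside the ring, which has no label in the drawing, and it has single bonds to C7 and to O6. O6 is the ring oxygen, bonded to C1 and to C8. The two bonds that break share no atom, and all four ring atoms are ends of these two bonds. The bonds from C1 to the trifluoromethyl group and to the phenyl ring stand on neither side of the list of changes. Two separate molecules result. C1-O6 rises to a double bond in the ketone `N#Cc1ccc([C:1](=[O:6])C(F)(F)F)cc1`, where C1 is now a carbonyl carbon and no longer a stereocentre. C7-C8 rises to a double bond in the ketene `[CH2:7]=[C:8]=O`, where C8 now bears two double bonds, to C7 and to its oxygen, and C7 keeps its two hydrogens. Electronic energies in the gas phase, barriers from the reactant at its lowest located minimum; both levels on geometries from B3LYP-D3(BJ)/def2-SVP. -1.0 kcal/mol: by so much this step's barrier moves from B3LYP/def2-SVP, 53.9 kcal/mol, to B3LYP-D3(BJ)/def2-SVP, 52.9 kcal/mol. Of its class 164 steps are computed alike: for them that move has a median of -0.6 kcal/mol, and eight of ten lie between -1.1 kcal/mol and 0.0 kcal/mol: this step lies inside that span. In eight of ten or more of these steps the class's median, added to the barrier at B3LYP/def2-SVP, gave the barrier at B3LYP-D3(BJ)/def2-SVP to within 0.6 kcal/mol: on a next step of the class computed alike allow for that much. For this step too the sum came within the allowance: 53.3 kcal/mol, 0.4 kcal/mol from its barrier at B3LYP-D3(BJ)/def2-SVP; with nothing added the two barriers lie 1.0 kcal/mol apart; this step is one of the 164 steps counted.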